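Which bonds have to be made and which broken, and between which atoms, in `C/[CH:2]=[CH:4]/[CH2:7][SiH2:6]c1ccc([N+](=O)[O-])cc1>>C[C@H:2]([CH:4]=[CH2:7])[SiH2:6]c1ccc([N+](=O)[O-])cc1`? As drawn, from left to right, this step is a 1,3-silyl shift of an allylsilane. You make Si6-C2 and you break Si6-C7.

What is the reactant? Read it from the left: a methyl group on C2, then a double bond from C2 to C4, drawn trans, then the methylene carbon C7, then the silicon atom Si6. C2 and C4 each bear one hydrogen, and C7 bears two. And what does Si6 carry besides C7? It carries two hydrogens and a benzene ring. That six-membered ring has a nitro group para to silicon. You will see that the two hydrogens on Si6, the ring and the nitro group stand unchanged on both sides of the arrow, and the methyl group on C2 does too.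

Now take C2, C4 and C7 as a chain of three carbons with C4 in the middle. In the reactant, Si6 is attached to one end of that chain, and the new bond goes to the other end. What happens to the double bond? C7-C4 rises to a double bond, and C4-C2 drops to a single bond.

What is new in the product? C2 now bears Si6, its methyl group, its hydrogen and C4: four different groups, on a stereocentre that the drawing defines. The reactant has no such centre. C7 is now a methylene end with two hydrogens, bonded to C4 and free of silicon.

Geometries from B3LYP-D3(BJ)/def2-SVP; on them electronic energies in the gas phase, barriers from the reactant at its lowest located minimum. At B3LYP/def2-SVP this step's barrier is 49.0 kcal/mol, at B3LYP-D3(BJ)/def2-SVP 48.8 kcal/mol: a move by -0.2 kcal/mol. In its class, 34 steps computed alike, the same change comes to -1.9 kcal/mol in the median and to between -2.8 kcal/mol and -0.3 kcal/mol in eight of ten: this step lies over the upper end of that span. In eight of ten or more of these steps the class's median, added to the barrier at B3LYP/def2-SVP, gave the barrier at B3LYP-D3(BJ)/def2-SVP to within 1.6 kcal/mol: on a next step of the class computed alike allow for that much. For this step the sum did not come within the allowance: 47.1 kcal/mol, 1.7 kcal/mol from its barrier at B3LYP-D3(BJ)/def2-SVP.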